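Which groups sit on the reacting atoms of `COC(=O)C[C:1]#[N+:4][S-:6].c1csc([CH:8]=[CH2:3])c1>>COC(=O)C[C:1]1=[N:4][S:6][CH2:3][C@H:8]1c1cccs1`? In `COC(=O)C[C:1]#[N+:4][S-:6]`, the reacting part is a chain of three atoms: C1, N4 and S6. C1 bears a methylene group, and that methylene is bonded to the carbonyl carbon of the methyl ester group. N4 bears no substituent and stands between C1 and S6. S6 is the terminal atom of the chain. As drawn, C1 is joined to N4 by a triple bond, N4 carries a formal positive charge and S6 carries a formal negative charge. In `[CH2:3]=[CH:8]c1cccs1`, the reacting part is the alkene. C8 bears one hydrogen and the thiophene ring, attached through the ring carbon next to the ring sulfur. C3 is the unsubstituted methylene end.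

Which atoms meet? The ends of the chain are C1 and S6, and the ends of the alkene are C8 and C3. The drawn product pairs C1 with C8 and S6 with C3. C1-C8 forms, and S6-C3 forms. Both new bonds belong to the same step.

What becomes of the bonds already present? C1-N4 drops to a double bond. C8-C3 drops to a single bond. The formal charges on N4 and S6 are absent from the product as drawn.

What does the product look like? It carries a new five-membered ring of three carbons, one nitrogen and one sulfur. Around that ring run C1, N4, S6, C3 and C8. The methylene of the ester side chain stays on C1 and the thiophene ring stays on C8, so the two substituted ring carbons are neighbours. C3 is a ring methylene between S6 and C8. C8 now bears four different groups and is drawn with a defined configuration. The thiophene ring itself takes part in no bond change.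

How high is the barrier of this step?

Energies are electronic, at B3LYP-D3(BJ)/def2-SVP; the barrier is counted from the complex of the two partners; each number in a solvent rests on single points at the gas-phase geometries and is set against the gas phase; 0.5 kcal/mol or less counts as about the same. In the calculation, the step has a barrier of 11.4 kcal/mol in the gas phase.

With the conductor-like model, acetonitrile raises the barrier by 1.6 kcal/mol; toluene raises it by 0.8 kcal/mol. With SMD, acetonitrile raises the barrier by 1.6 kcal/mol; toluene raises it by 1.1 kcal/mol. The conductor-like model and SMD lie within 0.5 kcal/mol of each other in the barrier, for each solvent.

Charges are IAO charges. As drawn, C1, N4 and S6 are the carbon, nitrogen and sulfur of the reacting chain, and C8 and C3 are the two alkene carbons; at these atoms C1-C8 and S6-C3 form, C1-N4 drops to a double bond and C8-C3 drops to a single bond. At the transition state the labelled atoms bear about as much charge, signs aside, as at the reactant end of the path. In every 100 steps computed alike whose labelled atoms bear about as much charge, signs aside, at the transition state, acetonitrile in the conductor-like model lowers the barrier in 46, raises it in 18 and leaves it about the same in 36: this step belongs to the 18 with the higher barrier; in SMD acetonitrile raises this step's barrier.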